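`CO/[CH:2]=[CH:7]/[CH:9]=[CH:4]/C.FC[CH:5]=[O:6]>>CO[C@@H:2]1[CH:7]=[CH:9][C@H:4](C)[O:6][C@H:5]1CF`

`C/[CH:4]=[CH:9]/[CH:7]=[CH:2]/Cl.FC[CH:5]=[O:6]>>C[C@H:4]1[CH:9]=[CH:7][C@@H:2](Cl)[C@H:5](CF)[O:6]1`

Taken from left to right as drawn, each of the two reactions is a hetero-Diels-Alder reaction of a diene with a heterodienophile.

Same in both the methoxy member and the chloro member: the left-hand side holds two molecules. One is an open chain of four carbons in the order C2, C7, C9, C4, with double bonds joining C2 to C7 and C9 to C4 and a methyl group on C4. The other is a two-carbon aldehyde, its carbon C5 double-bonded to O6 and carrying a fluoromethyl group. The right-hand side holds one molecule, a six-membered ring running C2, C7, C9, C4, O6, C5. Reading the two sides against each other, the new bonds are these: C2-C5 forms, and C4-O6 forms. C7-C9 rises to a double bond. C2-C7 drops to a single bond, C9-C4 drops to a single bond, and C5-O6 drops to a single bond. No pair of bonded atoms comes apart altogether. Now the one changed group. The methoxy member carries a methoxy group on C2, and the chloro member carries a chlorine atom there. On either side that group sits on an atom whose bonds change; on the right-hand side that carbon is a ring atom next to C5.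

Either member's reaction energy is a difference between the separate, relaxed molecules of the two sides: right-hand side less left-hand side; lower means further towards the negative; at 1.0 kcal/mol or less apart, two reaction energies are too close to call; structures are not part of the comparison: reactants and products are those optimised at B3LYP-D3(BJ)/def2-SVP for both levels; gas phase and electronic energy are common to the four reaction energies. The reaction energies at B3LYP-D3(BJ)/def2-SVP are -23.7 kcal/mol (the methoxy member) and -29.9 kcal/mol (the chloro member); the chloro member's reaction energy is the lower of the two, by 6.2 kcal/mol. At ωB97M-V/def2-TZVP, -25.6 kcal/mol is computed as the reaction energy of the methoxy member, -30.7 kcal/mol as that of the chloro member, so that the chloro member lies 5.1 kcal/mol lower. The difference, the chloro member's reaction energy less the methoxy member's, is itself a reaction energy: that of a formal exchange, the chloro member's reaction run forwards and the methoxy member's run backwards. From B3LYP-D3(BJ)/def2-SVP to ωB97M-V/def2-TZVP, -1.9 kcal/mol is the shift of the methoxy member's reaction energy and -0.8 kcal/mol that of the chloro member's; the difference between the two changes by 1.1 kcal/mol, from -6.2 kcal/mol to -5.1 kcal/mol. Within the class (1,499 counted pairs from 1,358 reactions), 0.5 kcal/mol is the median size of a difference's change, 1.3 kcal/mol that of a reaction energy's shift; in eight pairs out of ten the change is 1.3 kcal/mol or less; of 1,075 pairs with a lower member at B3LYP-D3(BJ)/def2-SVP, that member is still the lower at ωB97M-V/def2-TZVP in 960, the other one in 2, and the call is too close in 113; this pair was itself counted for the class. For a pair of the class that was not counted, carry the difference at B3LYP-D3(BJ)/def2-SVP over unchanged; eight times out of ten the difference at ωB97M-V/def2-TZVP lies within 1.3 kcal/mol of that; of the 1,075 ranked pairs the ranking survives in 960; single reaction energies are shifted at least twice as much, 1.3 kcal/mol against 0.5 kcal/mol in the median; the counts compare one setting with the other and give no verdict on either level. In this pair the difference changes by 1.1 kcal/mol, within the rule's 1.3 kcal/mol; the chloro member stays the lower member, at B3LYP-D3(BJ)/def2-SVP and at ωB97M-V/def2-TZVP.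

How often such an estimate holds was counted on some computed cases of the class; for further cases it may hold less often.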